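What happens, bond by bond, when this nitrile sulfide meets this alkene in `C[C:5]#[N+:2][S-:3].COC(=O)O[CH:8]=[C:6](C)C>>COC(=O)O[C@@H:8]1[S:3][N:2]=[C:5](C)[C:6]1(C)C`?

Let us take it slowly and begin with what the drawing itself tells us. The molecule on the left is `C[C:5]#[N+:2][S-:3]`. C5 carries a methyl group and is joined to N2 by a triple bond. N2 bears a formal positive charge and has S3 as its other neighbour. S3 bears a formal negative charge and has no further substituent. The second molecule is `COC(=O)O[CH:8]=[C:6](C)C`. Its double bond runs between C6 and C8. C6 carries two methyl groups. C8 carries one hydrogen and an oxygen atom, and that oxygen leads on to a carbonyl carbon with a methoxy group, so the whole substituent on C8 is a methyl carbonate group.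

The molecule on the right of the arrow is `COC(=O)O[C@@H:8]1[S:3][N:2]=[C:5](C)[C:6]1(C)C`, and it holds a ring of five atoms. Walk round it by labels: C8 is bonded to S3, S3 to N2, N2 to C5, C5 to C6, and C6 back to C8. The methyl group stays on C5, the two methyl groups stay on C6, and the carbonate group stays on C8. Comparing the two sides, two bonds form, C5-C6 and S3-C8. C5-N2 drops to a double bond, and C6-C8 drops to a single bond.

As drawn, from left to right, this step is a 1,3-dipolar cycloaddition of a nitrile sulfide to an alkene.

Now for the path itself, from the reactant end to the product end. How many stages does it have? The path has a single stage.

Next we need two conventions. Unless something else is named, an energy here is an electronic energy at B3LYP-D3(BJ)/def2-SVP in the gas phase, and a barrier is counted from the complex of the two partners. By bond order is meant the Wiberg bond order in the IAO basis.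

The atoms to watch are the pairs C5 with C6 and S3 with C8. At 1% of the stretch of the path in which the bonds change the electronic energy at B3LYP-D3(BJ)/def2-SVP in the gas phase is 10.4 kcal/mol above the complex of the two partners, with C5-C6 at 2.70 Å (bond order 0.04), S3-C8 at 2.95 Å (0.06).

Where along this stretch does the transition state lie? The transition state lies at 32% of the stretch of the path in which the bonds change. Judged by how far the bond changes have come, the transition state is early.

How high is that transition state? In the calculation it has a barrier of 17.3 kcal/mol in electronic energy above the complex of the two partners at B3LYP-D3(BJ)/def2-SVP in the gas phase. Right beside it stands a barrier of 19.8 kcal/mol in electronic energy above the complex of the two partners at ωB97M-V/def2-TZVP//B3LYP-D3(BJ)/def2-SVP in the gas phase.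

Now return to C5-C6 and S3-C8, the two bonds that form. At 97% of the stretch of the path in which the bonds change the electronic energy at B3LYP-D3(BJ)/def2-SVP in the gas phase is 21.9 kcal/mol below the complex of the two partners, with C5-C6 at 1.56 Å (bond order 0.94), S3-C8 at 2.09 Å (0.87). At 97% of that stretch the path is not yet at its end: the energy there lies 10.2 kcal/mol above the minimum at the product end of the path. The calculation gives a reaction energy of -32.1 kcal/mol in electronic energy between the minima at the two ends of the path at B3LYP-D3(BJ)/def2-SVP in the gas phase. With the geometries unchanged, a better level, ωB97M-V/def2-TZVP, gives this step a reaction energy of -43.6 kcal/mol.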